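The question is how high the barrier of this step comes out at each level of theory on the same geometries, and how far it lies at each single point from the barrier at the optimisation level.

In `[CH:3]#[C:2]c1ccc([N+](=O)[O-])cc1`, the terminal alkyne carbon C3 carries a hydrogen, and the internal alkyne carbon C2 carries a benzene ring with a nitro group in the para position. In `Cl[B:6](Cl)[Cl:5]`, the boron atom B6 carries three chlorine atoms, one of them Cl5. The step as drawn is `O=[N+]([O-])c1ccc([C:2]#[CH:3])cc1.Cl[B:6](Cl)[Cl:5]>>O=[N+]([O-])c1ccc(/[C:2](=[CH:3]/[B:6](Cl)Cl)[Cl:5])cc1`. Reading across the arrow, C3-B6 forms, C2-Cl5 forms and B6-Cl5 breaks. In the product, C2 holds Cl5 and the ring, while C3 holds its hydrogen and a boron atom with two remaining chlorine atoms.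

The step drawn here, read from left to right, is a haloboration of an alkyne, boron and the halogen adding to one side over four centres.

The saddle point and the minima on both sides were optimised at B3LYP-D3(BJ)/def2-SVP in the gas phase, and each further level is a single point on those structures. How high is the barrier at the optimisation level, and what does each single point give? Energies are given in electronic energy at B3LYP-D3(BJ)/def2-SVP in the gas phase and a barrier is counted from the separated molecules, unless something else is named. The optimisation level itself yields a barrier of 10.9 kcal/mol above the separated molecules, in electronic energy at B3LYP-D3(BJ)/def2-SVP in the gas phase. Taking the levels one after another, the first single point gives a barrier of 18.0 kcal/mol above the separated molecules, in electronic energy at B3LYP/def2-SVP//B3LYP-D3(BJ)/def2-SVP in the gas phase. The second yields a barrier of 13.8 kcal/mol above the separated molecules, in electronic energy at B3LYP-D3(BJ)/def2-TZVP//B3LYP-D3(BJ)/def2-SVP in the gas phase. The third brings a barrier of 16.9 kcal/mol above the separated molecules, in electronic energy at M06-2X/6-311+G(d,p)//B3LYP-D3(BJ)/def2-SVP in the gas phase. The fourth gives a barrier of 8.1 kcal/mol above the separated molecules, in electronic energy at PBE0-D3(BJ)/def2-SVP//B3LYP-D3(BJ)/def2-SVP in the gas phase. The fifth yields a barrier of 10.9 kcal/mol above the separated molecules, in electronic energy at PBE0-D3(BJ)/def2-TZVP//B3LYP-D3(BJ)/def2-SVP in the gas phase.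

Now the reaction energies, level by level in the same order. The optimisation level assigns the step a -20.9 kcal/mol reaction energy between the separate, relaxed molecules of the two sides, in electronic energy at B3LYP-D3(BJ)/def2-SVP in the gas phase. The first single point gives a -14.2 kcal/mol reaction energy between the separate, relaxed molecules of the two sides, in electronic energy at B3LYP/def2-SVP//B3LYP-D3(BJ)/def2-SVP in the gas phase. The second yields a -17.8 kcal/mol reaction energy between the separate, relaxed molecules of the two sides, in electronic energy at B3LYP-D3(BJ)/def2-TZVP//B3LYP-D3(BJ)/def2-SVP in the gas phase. The third brings a -16.7 kcal/mol reaction energy between the separate, relaxed molecules of the two sides, in electronic energy at M06-2X/6-311+G(d,p)//B3LYP-D3(BJ)/def2-SVP in the gas phase. The fourth gives a -24.2 kcal/mol reaction energy between the separate, relaxed molecules of the two sides, in electronic energy at PBE0-D3(BJ)/def2-SVP//B3LYP-D3(BJ)/def2-SVP in the gas phase. The fifth yields a -22.1 kcal/mol reaction energy between the separate, relaxed molecules of the two sides, in electronic energy at PBE0-D3(BJ)/def2-TZVP//B3LYP-D3(BJ)/def2-SVP in the gas phase.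

How far does each barrier lie from the one at the optimisation level? Beginning again with the first single point, in electronic energy in the gas phase, the change from B3LYP-D3(BJ)/def2-SVP to B3LYP/def2-SVP//B3LYP-D3(BJ)/def2-SVP raises the barrier, counted from the separated molecules, by 7.1 kcal/mol. For the second, in electronic energy in the gas phase, the change from B3LYP-D3(BJ)/def2-SVP to B3LYP-D3(BJ)/def2-TZVP//B3LYP-D3(BJ)/def2-SVP raises the barrier, counted from the separated molecules, by 2.9 kcal/mol. For the third, in electronic energy in the gas phase, the change from B3LYP-D3(BJ)/def2-SVP to M06-2X/6-311+G(d,p)//B3LYP-D3(BJ)/def2-SVP raises the barrier, counted from the separated molecules, by 6.0 kcal/mol. For the fourth, in electronic energy in the gas phase, the change from B3LYP-D3(BJ)/def2-SVP to PBE0-D3(BJ)/def2-SVP//B3LYP-D3(BJ)/def2-SVP lowers the barrier, counted from the separated molecules, by 2.8 kcal/mol. For the fifth, in electronic energy in the gas phase, the change from B3LYP-D3(BJ)/def2-SVP to PBE0-D3(BJ)/def2-TZVP//B3LYP-D3(BJ)/def2-SVP moves the barrier, counted from the separated molecules, by 0.0 kcal/mol: the two values count as about the same.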